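`C1C[N+:3]([O-:1])=[CH:7]C1.C[C:8](CO)=[CH2:6]>>C[C@:8]1(CO)[C@@H:7]2CCC[N:3]2[O:1][CH2:6]1`

`C1C[N+:3]([O-:1])=[CH:7]C1.C[C:8](C(F)(F)F)=[CH2:6]>>C[C@:8]1(C(F)(F)F)[C@@H:7]2CCC[N:3]2[O:1][CH2:6]1`

One class holds both reactions shown: taken from left to right as drawn, either one is a 1,3-dipolar cycloaddition of a nitrone to an alkene.

Same in both: the nitrone on the left-hand side, a five-membered ring of N3, C7 and three further carbons, with O1 on N3 and a double bond between N3 and C7. N3 carries the plus charge, O1 the minus charge. Its partner in each case is an alkene: C8 double-bonded to the methylene end C6, with a methyl group also on C8. The right-hand side is one uncharged molecule. Two bonds form, C7-C8 and O1-C6. No pair of atoms loses its bond altogether, but two double bonds are gone: C7-N3 drops to a single bond, and C8-C6 drops to a single bond. The new five-membered ring runs O1, N3, C7, C8, C6 and shares C7-N3 with the old ring. The one group changed: the hydroxymethyl member has a hydroxymethyl group where the trifluoromethyl member has a trifluoromethyl group. On the left-hand side that group sits on C8, an alkene carbon. On the right-hand side it sits on C8 as well, now a ring carbon bonded to C7 and C6, and that places it directly on an atom whose bonds change.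

Lower means more negative or less positive, and a lower member is named only where the two differ by more than 1.0 kcal/mol; reactants and products keep the structures optimised at B3LYP-D3(BJ)/def2-SVP, at whichever level their energy is computed; right-hand side less left-hand side, taken between the separate, relaxed molecules of the two sides: that is either member's reaction energy; what is compared throughout is the electronic reaction energy in the gas phase.

At M06-2X/def2-TZVP the reaction energy of the hydroxymethyl member is -30.6 kcal/mol and that of the trifluoromethyl member -29.3 kcal/mol; the hydroxymethyl member's reaction energy is the lower of the two, by 1.3 kcal/mol.

The reaction energies at ωB97M-V/def2-TZVP are -32.8 kcal/mol (the hydroxymethyl member) and -31.2 kcal/mol (the trifluoromethyl member): a difference of 1.6 kcal/mol, and the hydroxymethyl member lies lower.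

On paper, the trifluoromethyl member's reaction forwards and the hydroxymethyl member's backwards add up to an exchange, whose energy is the trifluoromethyl member's reaction energy less the hydroxymethyl member's.

The step from M06-2X/def2-TZVP to ωB97M-V/def2-TZVP changes the reaction energy of the hydroxymethyl member by -2.2 kcal/mol and that of the trifluoromethyl member by -1.9 kcal/mol: the difference goes from +1.3 kcal/mol to +1.6 kcal/mol, a change of 0.3 kcal/mol.

Within the class (534 counted pairs from 643 reactions), a pair's difference changes by a median of 0.3 kcal/mol, against 1.7 kcal/mol for a reaction energy alone, both as sizes; in eight pairs out of ten the change is 0.6 kcal/mol or less; of 381 pairs with a lower member at M06-2X/def2-TZVP, that member is still the lower at ωB97M-V/def2-TZVP in 357, the other one in none, and the call is too close in 24; this pair is one of the pairs counted for the class.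

For a pair of the class that was not counted, estimate the difference at ωB97M-V/def2-TZVP by the one at M06-2X/def2-TZVP; eight times out of ten the two lie within 0.6 kcal/mol; in 357 of the 381 ranked pairs the lower member stays the same; one reaction energy alone shifts by 1.7 kcal/mol in the median, at least double the 0.3 kcal/mol of a difference; whether either level is right in itself, these counts do not say.

This pair: a change of 0.3 kcal/mol in the difference, within the 0.6 kcal/mol that covers eight pairs in ten; and the hydroxymethyl member keeps the lower reaction energy from M06-2X/def2-TZVP to ωB97M-V/def2-TZVP.

How often such an estimate holds was counted on some computed cases of the class; for further cases it may hold less often.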